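The question is what the transition state of `BrC1(Br)CC(=[S:6])C1.CC(C)[C:1](=[O:9])[O:3][OH:8]>>BrC1(Br)CC(=[S:6]=[O:8])C1.CC(C)[C:1]([OH:9])=[O:3]` looks like and what it costs to reach it. The forecaster could see the structures, the bonds that change, the level, the medium and what was asked, and it could see no number of the calculation. As drawn, from left to right, this step is an oxidation of a thiocarbonyl compound at sulfur to a sulfine (a thiocarbonyl oxide) by a peracid. Partner A is `[S:6]=C1CC(Br)(Br)C1`, which bears S6, and partner B is `CC(C)[C:1](=[O:9])[O:3][OH:8]`, which bears C1, O3, H8, O8 and O9.

Read off the drawing, partner A is a four-membered carbon ring with a thiocarbonyl group at one corner and two bromine atoms on the opposite corner. Partner B is a peracid with an isopropyl group on its carbonyl carbon. S6 is the thiocarbonyl sulfur, O8 is the peroxide oxygen that bears H8, O3 is the peroxide oxygen bound to C1, and O9 is the carbonyl oxygen on C1. In the drawn change, S6-O8 and H8-O9 form, and O8-H8 and O8-O3 break. O3-C1 rises to a double bond and C1-O9 drops to a single bond. O8 passes to S6, and H8 passes from O8 to O9.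

The forecaster reasoned that the sulfur of partner A was a soft and very nucleophilic centre with a high-lying lone pair. It reasoned that such a sulfur should attack the electrophilic peroxide oxygen more readily than an alkene or an ordinary sulfide would. That should make the barrier low and the transition state early. The two bromine atoms were thought to act only inductively from their remote ring carbon. They should draw a little density away from the sulfur and raise the barrier slightly. The isopropyl group should have little effect. The forecaster expected the proton shift to lag and to end only on the descent to products. An early transition state with a lagging proton should leave O8-H8 essentially intact and only marginally lengthened. H8-O9 should remain a contact somewhat shorter than in the complex.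

Now the calculation, and the energy comes first. Unless something else is named, an energy here is an electronic energy at ωB97M-V/def2-TZVP on geometries from B3LYP-D3(BJ)/def2-SVP in the gas phase and a barrier is counted from the complex of the two partners. In the calculation, on the geometries optimised at B3LYP-D3(BJ)/def2-SVP, the saddle point's and those of the minima on both sides, the barrier in electronic energy above the complex of the two partners in the gas phase comes to 18.8 kcal/mol at B3LYP-D3(BJ)/def2-SVP, 15.5 kcal/mol at B3LYP/6-31G(d), 14.0 kcal/mol at B3LYP-D3(BJ)/def2-TZVP, 28.1 kcal/mol at ωB97X-D/def2-SVP and 24.6 kcal/mol at ωB97M-V/def2-TZVP. The blind forecast of 11.0 kcal/mol for the barrier in electronic energy above the complex of the two partners at ωB97M-V/def2-TZVP//B3LYP-D3(BJ)/def2-SVP in the gas phase was 13.6 kcal/mol too low. For the whole step the computed surface gives a -51.9 kcal/mol reaction energy between the minima at the two ends of the path, in electronic energy at ωB97M-V/def2-TZVP//B3LYP-D3(BJ)/def2-SVP in the gas phase. As for the frontier orbitals of the two partners, the gap from the HOMO of partner B to the LUMO of partner A at B3LYP-D3(BJ)/def2-SVP, 5.2 eV, is smaller than the gap from the HOMO of partner A to the LUMO of partner B at B3LYP-D3(BJ)/def2-SVP, 6.0 eV.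

Next comes the geometry of the saddle point. It has a single imaginary frequency of 346i cm-1, and the path runs in one stage. For the bond that H8 leaves, the calculation has O8-H8 at 0.99 Å at the reactant end of the path and O8-H8 at 1.01 Å at the transition state. The forecast of 1.00 Å for O8-H8 was 0.01 Å too short, which counts as a hit. On the side of the carbonyl oxygen, the optimised structure has H8-O9 at 1.62 Å. The forecast of 1.78 Å for H8-O9 was 0.16 Å too long. The bonds between the heavy atoms come next, and the saddle point shows S6-O8 at 2.09 Å and O8-O3 at 1.88 Å. At the ends of the path the same two bonds stand at S6-O8 at 1.52 Å at the product end of the path and O8-O3 at 1.43 Å at the reactant end of the path.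

The motion at the saddle point can be split up by bond. Of the stretching of the four forming and breaking bonds in the imaginary mode, S6-O8 makes up 50%. Of the stretching of the four forming and breaking bonds in the imaginary mode, O8-O3 makes up 45%. Of the stretching of the four forming and breaking bonds in the imaginary mode, H8-O9 makes up 4%. Of the stretching of the four forming and breaking bonds in the imaginary mode, O8-H8 makes up 1%.

Charges and bond orders complete the picture. The bond orders are of Wiberg's kind, in the IAO basis and the charges are IAO charges, at B3LYP-D3(BJ)/def2-SVP. On the sulfur the calculation has -0.03 e on S6 at the reactant end of the path and 0.32 e on S6 at the transition state. On the oxygen that passes to it, the values are -0.35 e on O8 at the reactant end of the path and -0.47 e on O8 at the transition state. The oxygen that stays with the acid has -0.18 e on O3 at the reactant end of the path and -0.37 e on O3 at the transition state.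

The bonds that form show S6-O8 with a bond order of 0.50 and H8-O9 with a bond order of 0.16. The bonds that break show O8-H8 with a bond order of 0.70 and O8-O3 with a bond order of 0.46. Around C1 the saddle point has O3-C1 with a bond order of 1.35 and C1-O9 with a bond order of 1.56. Along the path O8-H8 lags behind O8-O3, and along the path H8-O9 and O8-H8 change together. Along the path S6-O8 changes before H8-O9.

Progress along each bond answers the remaining question. Among the bonds that form, S6-O8 has made 40% of its change in bond order at the transition state, and H8-O9 has made 22% of its change in bond order. Among the bonds that break, O8-H8 has made 10% of its change in bond order, and O8-O3 has made 53% of its change in bond order. The four forming and breaking bonds have made 31% of their change in bond order on average, with a synchronicity of 0.68 at the transition state. The blind forecast that the transition state would be early holds: this is an early transition state.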